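Read as drawn, the diene `[CH2:3]=[CH:9]/[CH:7]=[CH:2]/Br` carries a bromine on C2, one end of its four-carbon chain, while the other end, C3, is an unsubstituted methylene. In the second molecule, `CC(=O)/[CH:5]=[CH:8]/Cl`, the acetyl group sits on C5 and a chlorine on C8. The bonds C3-C8 and C2-C5 form, and the product `CC(=O)[C@@H]1[C@H](Br)C=CC[C@H]1Cl` is a six-membered ring with bromine, acetyl and chlorine on neighbouring ring carbons. The reacting atoms make a ring of six at the transition state, which is endo with the diene s-cis.

The forecaster reasoned that the ketone would ease the addition. It reasoned that joining the bromine-bearing carbon to the acetyl-bearing carbon should add to the cost, and that chlorine should take away part of the ketone's help. The barrier was therefore expected to lie somewhat above that of an unsubstituted diene with an enone. For the reaction energy, the forecaster thought of two pi bonds exchanged for two sigma bonds, a release that should be trimmed by three adjacent substituents and by the lost conjugation of the ketone.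

A convention is needed before any energy is quoted: what follows is electronic energy at ωB97M-V/def2-TZVP on geometries from B3LYP-D3(BJ)/def2-SVP in the gas phase wherever nothing else is named, with each barrier counted from the separated molecules. For this saddle point the calculation gives a barrier in electronic energy above the separated molecules at ωB97M-V/def2-TZVP//B3LYP-D3(BJ)/def2-SVP in the gas phase that comes to 16.6 kcal/mol. The blind forecast of 18.5 kcal/mol for the barrier in electronic energy above the separated molecules at ωB97M-V/def2-TZVP//B3LYP-D3(BJ)/def2-SVP in the gas phase came out 1.9 kcal/mol too high, which counts as a hit. On the energy of the overall change, the blind forecast of -33.0 kcal/mol for the reaction energy in electronic energy between the separate, relaxed molecules of the two sides at ωB97M-V/def2-TZVP//B3LYP-D3(BJ)/def2-SVP in the gas phase came out 14.5 kcal/mol too high.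

The same saddle point can be quoted in other kinds of energy. As the next kind, going from electronic energy to electronic energy with zero-point energy at B3LYP-D3(BJ)/def2-SVP in the gas phase raises the barrier, counted from the separated molecules, by 1.8 kcal/mol. Then the enthalpy: going from electronic energy to enthalpy at B3LYP-D3(BJ)/def2-SVP in the gas phase moves the barrier, counted from the separated molecules, by 0.9 kcal/mol, which counts as about the same. With the harmonic entropy included, going from electronic energy to free energy (harmonic, 1 atm) at B3LYP-D3(BJ)/def2-SVP in the gas phase raises the barrier, counted from the separated molecules, by 15.6 kcal/mol. The treatment of low modes after Grimme places each vibration's entropy between that of a harmonic oscillator and that of a free rotor, closer to the rotor the softer the vibration, while zero-point energy and enthalpy stay harmonic. Under that treatment, going from electronic energy to free energy (low modes after Grimme, 1 atm) at B3LYP-D3(BJ)/def2-SVP in the gas phase raises the barrier, counted from the separated molecules, by 16.3 kcal/mol. With the standard state changed as well, the result is a barrier in free energy (low modes after Grimme, 1 M) above the separated molecules at ωB97M-V/def2-TZVP//B3LYP-D3(BJ)/def2-SVP in the gas phase that comes to 31.0 kcal/mol.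

Next comes the level of theory, with the geometries kept fixed: on the geometries optimised at B3LYP-D3(BJ)/def2-SVP, the saddle point's and those of the minima on both sides, the barrier in electronic energy above the separated molecules in the gas phase comes to 9.4 kcal/mol at B3LYP-D3(BJ)/def2-SVP, 9.8 kcal/mol at B3LYP-D3(BJ)/6-31G(d), 18.6 kcal/mol at ωB97X-D/def2-TZVP and 16.6 kcal/mol at ωB97M-V/def2-TZVP. Against the geometry's own level, in electronic energy in the gas phase, the change from B3LYP-D3(BJ)/def2-SVP to B3LYP-D3(BJ)/6-31G(d)//B3LYP-D3(BJ)/def2-SVP moves the barrier, counted from the separated molecules, by 0.4 kcal/mol, which counts as about the same. For the range-separated functional, in electronic energy in the gas phase, the change from B3LYP-D3(BJ)/def2-SVP to ωB97X-D/def2-TZVP//B3LYP-D3(BJ)/def2-SVP raises the barrier, counted from the separated molecules, by 9.2 kcal/mol.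

The continuum media remain. For the polar one, going from the gas phase to a conductor-like polarizable continuum model of acetonitrile at B3LYP-D3(BJ)/def2-SVP, in electronic energy, raises the barrier, counted from the separated molecules, by 1.2 kcal/mol. In the other model of the same solvent, going from the gas phase to the SMD (solvation model based on density) continuum model of acetonitrile at B3LYP-D3(BJ)/def2-SVP, in electronic energy, raises the barrier, counted from the separated molecules, by 1.1 kcal/mol. For the aromatic solvent, going from the gas phase to a conductor-like polarizable continuum model of toluene at B3LYP-D3(BJ)/def2-SVP, in electronic energy, moves the barrier, counted from the separated molecules, by 0.6 kcal/mol, which counts as about the same.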